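`CC/[CH:6]=[N+:8](/C)[CH2-:9].C/[CH:1]=[CH:3]/CC#N`

Study notes, one step. The ring in which the bonds change has five atoms: C6, N8 and C9 on one side, C3 and C1 on the other. Here is the reaction as drawn: `CC/[CH:6]=[N+:8](/C)[CH2-:9].C/[CH:1]=[CH:3]/CC#N>>CC[C@H:6]1[N:8](C)[CH2:9][C@H:3](CC#N)[C@H:1]1C`. The step drawn here, read from left to right, is a 1,3-dipolar cycloaddition of an azomethine ylide to an alkene.

Take the partners one at a time. In `CC/[CH:6]=[N+:8](/C)[CH2-:9]` the middle atom is N8, with a formal positive charge and a methyl group. It is double-bonded to C6, which carries an ethyl group and one hydrogen, and single-bonded to C9, a methylene end with the formal negative charge. In `C/[CH:1]=[CH:3]/CC#N` the double bond joins C1 and C3. C1 bears a methyl group. C3 bears a methylene group that ends in the cyano group.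

Now the connections, read from the drawn product `CC[C@H:6]1[N:8](C)[CH2:9][C@H:3](CC#N)[C@H:1]1C`. Two new bonds form: C6-C1 and C9-C3. C6-N8 drops to a single bond. C1-C3 drops to a single bond. The ring of five closes with N8 in it, neutral as drawn and still holding its methyl group. The ethyl group stays on C6, the methyl group on C1 and the cyano-bearing methylene group on C3. The transition state in the calculation is exo, with the methyl group on C1 as the reference group.

For the numbers I need the ground rules. Unless something else is named, an energy here is an electronic energy at B3LYP-D3(BJ)/def2-SVP in the gas phase and a barrier is counted from the complex of the two partners. For the bonds, charges are IAO charges and bond orders are Wiberg bond orders in the IAO basis.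

The pairs to look at along the path are C6 with C1 and C9 with C3. 1% into the stretch of the path in which the bonds change, the electronic energy at B3LYP-D3(BJ)/def2-SVP in the gas phase stands at 2.2 kcal/mol above the complex of the two partners; C6-C1 is 3.02 Å long (bond order 0.05), C9-C3 is 3.02 Å long (0.05).

How high is the barrier to closing the ring of C6, N8, C9, C3 and C1? The calculation finds a barrier that comes to 5.9 kcal/mol above the complex of the two partners, in electronic energy at B3LYP-D3(BJ)/def2-SVP in the gas phase. Beside it stands a barrier that comes to 8.4 kcal/mol above the complex of the two partners, in electronic energy at ωB97M-V/def2-TZVP//B3LYP-D3(BJ)/def2-SVP in the gas phase.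

Where does the transition state lie? The transition state lies at 43% of the stretch of the path in which the bonds change.

And how far have the two forming bonds come there? Early or late is judged here by the bond orders: on average the two forming bonds have come 26% of their way at the transition state (early under 40%, late over 60%), which makes it early; the place on the way, in per cent of the stretch, is a second measure. The path runs in one stage.

Beyond the transition state, C6 and C1 are the atoms to watch, with C9 and C3 beside them. 74% into the stretch of the path in which the bonds change, the electronic energy at B3LYP-D3(BJ)/def2-SVP in the gas phase stands at 12.4 kcal/mol below the complex of the two partners; C6-C1 is 2.09 Å long (bond order 0.71), C9-C3 is 1.94 Å long (0.76).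

The path goes on beyond the point at 74% of that stretch: the energy there is still 46.3 kcal/mol above the minimum at the product end of the path. The calculation gives a -58.7 kcal/mol reaction energy between the minima at the two ends of the path, in electronic energy at B3LYP-D3(BJ)/def2-SVP in the gas phase.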